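Start with what nobody can dispute, the drawing. Take the methyl member first: `C[C:2]([CH:1]=[CH2:3])=[CH2:9].O=[N+]([O-])[C:4]#[C:6]C(F)(F)F>>C[C:2]1=[CH:1][CH2:3][C:6](C(F)(F)F)=[C:4]([N+](=O)[O-])[CH2:9]1`. Two molecules meet there. One is the alkyne `O=[N+]([O-])[C:4]#[C:6]C(F)(F)F`, and each of its two carbons bears a group: C4 carries the nitro group and C6 carries the trifluoromethyl group. The other is a diene with a methylene end at C3 and another at C9, and with C1 and C2 between them. So each reacting carbon of the alkyne bears a group, while each reacting carbon of the diene bears hydrogens alone. C3-C6 forms and C9-C4 forms, and the drawn product is a six-membered ring that holds C1, C2, C3, C4, C6 and C9. In that product C1-C2 rises to a double bond, while C3-C1 and C2-C9 each drop to a single bond and C4-C6 drops from a triple to a double bond. At the transition state the reacting atoms form a ring of six atoms in all four members.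

What differs from member to member? One position, the group on C2. The four dienes are `[CH2:3]=[CH:1][C:2](=[CH2:9])C` for the methyl member, `[CH2:3]=[CH:1][C:2](=[CH2:9])Br` for the bromo member, `[CH2:3]=[CH:1][C:2](=[CH2:9])C#N` for the cyano member and `[CH2:3]=[CH:1][C:2](=[CH2:9])c1ccc(F)cc1` for the 4-fluorophenyl member. The alkyne stays the same throughout. And where does the varied group stand relative to the reacting atoms? C2 takes up no new bond itself, but it is bonded directly to C9, and C3 is reached from C2 through C1. The group therefore stands on a neighbour of one reacting carbon of the diene.

As drawn, the members can be sorted by the atom joined to C2. In the bromo member that atom is a bromine, and in the other three it is a carbon. Those three carbons differ again. The methyl carbon carries three hydrogens, the cyano carbon is triple-bonded to nitrogen, and the 4-fluorophenyl member joins C2 to a ring of six carbons with a fluorine opposite the point of attachment.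

Which of these four should climb most easily? A drawing holds no energy, but a blind forecast can be put to the test here. The forecaster reasoned that the alkyne would be strongly electron-poor and that the diene would be the donor. Anything that raised the density of the diene should lower the barrier, and anything that stabilised positive character in it should do the same. An aryl ring on C2 should delocalise such charge over its pi system, and the remote fluorine should barely reach the reacting carbon. The forecaster judged that the 4-fluorophenyl member would have the lowest barrier. A methyl group was expected to be a small donor that carried no penalty, and the forecaster judged that it would come next. Bromine was expected to donate a lone pair and to withdraw inductively, and the forecaster judged that the bromo member would fall behind methyl. The cyano group was expected to pull density out of the diene, and the forecaster judged that the cyano member would have the highest barrier.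

What has to be known now is how high each barrier stands, and what such a figure is counted from. Unless something else is named, an energy here is an electronic energy at ωB97M-V/def2-TZVP on geometries from B3LYP-D3(BJ)/def2-SVP in the gas phase and a barrier is counted from the separated molecules. The blind forecast that the barriers would rise in the order the 4-fluorophenyl member, the methyl member, the bromo member and the cyano member holds: in rising order of the barrier in electronic energy above the separated molecules at ωB97M-V/def2-TZVP//B3LYP-D3(BJ)/def2-SVP in the gas phase: the 4-fluorophenyl member, 6.6 kcal/mol; the methyl member, 8.1 kcal/mol; the bromo member, 9.9 kcal/mol; the cyano member, 11.4 kcal/mol. Across the series the calculation gives a range of 4.8 kcal/mol between the lowest and the highest value of the barrier in electronic energy above the separated molecules at ωB97M-V/def2-TZVP//B3LYP-D3(BJ)/def2-SVP in the gas phase in the series.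

A barrier is one number for each member, and one number says little about the structure at the top of the climb. What do the two new bonds look like there? The optimised structure shows C3-C6 at 2.40 Å and C9-C4 at 2.37 Å at the transition state of the methyl member. Elsewhere, C3-C6 at the transition state of the bromo member, 2.43 Å, is longer than C9-C4, 2.36 Å. Then C9-C4 at the transition state of the cyano member, 2.36 Å, is shorter than C3-C6, 2.44 Å. And C3-C6 at the transition state of the 4-fluorophenyl member, 2.46 Å, is longer than C9-C4, 2.36 Å.

Do unequal distances mean that one bond has come further than the other? Bond orders are the next thing to ask for. Bond orders are Wiberg bond orders in the IAO basis, at B3LYP-D3(BJ)/def2-SVP. At the transition state of the methyl member, C3-C6 and C9-C4 are about equally far along, and at the transition state of the bromo member, C9-C4 and C3-C6 are about equally far along. C9-C4 and C3-C6 are about equally far along at the transition state of the cyano member, and at the transition state of the 4-fluorophenyl member, C9-C4 and C3-C6 are about equally far along.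

Can the evenness of the two bonds be put as one figure for each member? The calculation offers a synchronicity of 0.99 at the transition state of the methyl member and a synchronicity of 0.98 at the transition state of the bromo member. Beside these stand a synchronicity of 0.97 at the transition state of the cyano member and a synchronicity of 0.97 at the transition state of the 4-fluorophenyl member.

And how far have the two bonds come on the way to the product? The two forming bonds have made 21% of their change in bond order on average at the transition state of the methyl member, and the two forming bonds have made 21% of their change in bond order on average at the transition state of the bromo member. The two forming bonds have made 20% of their change in bond order on average at the transition state of the cyano member, and the two forming bonds have made 20% of their change in bond order on average at the transition state of the 4-fluorophenyl member. Where on the path does that put the saddle point? The transition state is early in all four members.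

One more quantity remains to be tested, and it belongs to the two ends of the path and to no point between them. Now the reaction energies. In rising order of the reaction energy in electronic energy between the separate, relaxed molecules of the two sides at ωB97M-V/def2-TZVP//B3LYP-D3(BJ)/def2-SVP in the gas phase: the 4-fluorophenyl member, -87.3 kcal/mol, and the methyl member, -87.3 kcal/mol, about the same; the bromo member, -85.9 kcal/mol, and the cyano member, -85.0 kcal/mol, about the same. Does the reaction energy go along with the barrier here?

Among the four members, in every pair that differs in both, the lower barrier in electronic energy above the separated molecules at ωB97M-V/def2-TZVP//B3LYP-D3(BJ)/def2-SVP in the gas phase goes with the lower reaction energy between the separate, relaxed molecules of the two sides; in two further pairs the barrier differs though the reaction energy does not.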